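Reacting atoms in this one, from `O=c1n(Cc2cccc(OC)c2)[n:6]nc2c(ncn21)C(=O)N.[CH3:5][Cl:8]>>[n+:6]1(nc2n(c(=O)n1Cc1cccc(c1)OC)cnc2C(N)=O)[CH3:5].[Cl-:8]`. N6 is a ring nitrogen bearing no substituent in the substrate. One of its two ring neighbours is a nitrogen carrying the benzylic methylene of a benzyl group with a methoxy group in the meta position, and that same nitrogen is bonded to the ring carbonyl carbon. The other neighbour of N6 is a further ring nitrogen, attached to a ring-fusion carbon. The substrate has a six-membered ring sharing a bond with a five-membered ring, and the five-membered ring bears the primary carboxamide. C5 is the methyl carbon of the chloromethane, with three hydrogens and Cl8 on it. The new bond N6-C5 forms and C5-Cl8 breaks. In the product N6 carries a formal positive charge and Cl8 is a chloride ion.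

The change drawn is a halide displacement at carbon by a pyridine-type nitrogen.

How high is the saddle point of this step? And how many correct numbers can go by the name of its barrier? To put energies on this: the zero is the separated molecules, in gas-phase electronic energy, where nothing else is named. The source of energies and geometries is a neural network potential named OrbMol v2. On that footing the calculation gives a 43.8 kcal/mol barrier in electronic energy above the separated molecules. The barrier comes from a single initial conformer.

That is the bare electronic number, so what happens on moving to free energy? The treatment of low modes after Grimme places the entropy of each vibration between that of a harmonic oscillator and that of a free rotor, closer to the rotor the softer the vibration, while zero-point energy and enthalpy stay harmonic. The same saddle point then carries a 56.9 kcal/mol barrier in free energy (low modes after Grimme, 298 K, 1 atm) above the isolated molecules. The barrier counted from the separated molecules climbs by 13.1 kcal/mol as free energy replaces electronic energy.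

Two partners also leave open where the count begins. Going to the pair as one minimum, the computed saddle point has a 48.8 kcal/mol barrier in electronic energy above the partners' complex. The electronic barrier is 5.0 kcal/mol higher from the partners' complex than from the separate molecules. For my notes, the free-energy entry of this count is a 50.8 kcal/mol barrier in free energy above the two partners' complex. The potential mimics ωB97M-V with def2-TZVPD.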